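How high is the barrier of this step, and which of its many numbers should I call the barrier?

Let us begin with the structures, since that is where the answer starts. Here is the step as drawn: `C/[N:5]=[CH:8]/[C:7](C(F)(F)F)=[CH:6]\[O:9][C:2](C)=O>>C[N:5](/[CH:8]=[C:7](/C(F)(F)F)[CH:6]=[O:9])[C:2](C)=O`. In the reactant, C2 carries a methyl group and a carbonyl oxygen, and it is bonded to O9. O9 sits on C6. N5 carries a methyl group and is double-bonded to C8, and C7, between C8 and C6, bears the trifluoromethyl group. Reading across the arrow, N5-C2 forms and O9-C2 breaks. C6-O9 rises to a double bond, and so does C8-C7, while N5-C8 and C7-C6 each drop to a single bond.

The step drawn here, read from left to right, is a 1,5-shift of an acyl group from oxygen to nitrogen.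

The forecaster reasoned that charge separated between the nitrogen and the acetyl oxygen would be poorly stabilised without solvent. It expected the barrier to be raised on that account. It thought the effects of the trifluoromethyl group on the leaving oxygen and on the nitrogen would roughly cancel. The forecaster also expected the step to release energy. It argued that an amide should be worth more than an ester and that a carbonyl should be worth more than an enol double bond.

Now for the calculation. To fix our terms, unless something else is named, an energy here is an electronic energy at ωB97M-V/def2-TZVP on geometries from B3LYP-D3(BJ)/def2-SVP in the gas phase, and a barrier is counted from the reactant at its lowest located minimum. On that footing the climb comes out as a barrier of 11.1 kcal/mol in electronic energy above the reactant at its lowest located minimum at ωB97M-V/def2-TZVP//B3LYP-D3(BJ)/def2-SVP in the gas phase. The blind forecast of 28.0 kcal/mol for the barrier in electronic energy above the reactant at its lowest located minimum at ωB97M-V/def2-TZVP//B3LYP-D3(BJ)/def2-SVP in the gas phase came out 16.9 kcal/mol too high.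

Now let us move through the kinds of energy. With zero-point energy included, the step stands at a barrier of 11.2 kcal/mol in electronic energy with zero-point energy above the reactant at its lowest located minimum at ωB97M-V/def2-TZVP//B3LYP-D3(BJ)/def2-SVP in the gas phase. Next in line is a barrier of 10.3 kcal/mol in enthalpy above the reactant at its lowest located minimum at ωB97M-V/def2-TZVP//B3LYP-D3(BJ)/def2-SVP in the gas phase. The free energy of activation is the free energy of the saddle point minus that of the reactant, and it is the quantity that enters a rate. The harmonic treatment gives a barrier of 13.2 kcal/mol in free energy (harmonic, 1 atm) above the reactant at its lowest located minimum at ωB97M-V/def2-TZVP//B3LYP-D3(BJ)/def2-SVP in the gas phase. Treating the low modes separately and changing the standard state leaves the step with a barrier of 12.5 kcal/mol in free energy (low modes after Grimme, 1 M) above the reactant at its lowest located minimum at ωB97M-V/def2-TZVP//B3LYP-D3(BJ)/def2-SVP in the gas phase.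

Now keep the geometries and change the method. Keeping the structures of the saddle point and of the minima on both sides as B3LYP-D3(BJ)/def2-SVP gave them, the barrier in electronic energy above the reactant at its lowest located minimum in the gas phase is 8.0 kcal/mol at B3LYP-D3(BJ)/def2-SVP, 10.5 kcal/mol at M06-2X/6-311+G(d,p), 8.9 kcal/mol at PBE0-D3(BJ)/def2-TZVP, 9.2 kcal/mol at ωB97X-D/def2-SVP and 11.1 kcal/mol at ωB97M-V/def2-TZVP.

The surrounding medium comes last. For a polar solvent model, going from the gas phase to the SMD (solvation model based on density) continuum model of acetonitrile at B3LYP-D3(BJ)/def2-SVP, in electronic energy, lowers the barrier, counted from the reactant at its lowest located minimum, by 2.5 kcal/mol.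

Where does the step lead? The path ends with a -4.6 kcal/mol reaction energy in electronic energy between the minima at the two ends of the path at ωB97M-V/def2-TZVP//B3LYP-D3(BJ)/def2-SVP in the gas phase. Beside this stands a -7.8 kcal/mol reaction energy in electronic energy between the separate, relaxed molecules of the two sides at ωB97M-V/def2-TZVP//B3LYP-D3(BJ)/def2-SVP in the gas phase. The blind forecast of -19.0 kcal/mol for the reaction energy in electronic energy between the separate, relaxed molecules of the two sides at ωB97M-V/def2-TZVP//B3LYP-D3(BJ)/def2-SVP in the gas phase came out 11.2 kcal/mol too low.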